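Bonds to make, bonds to break: read them off `O=[C:2]=[CH:5]C(F)(F)F.C[C:3]1=[CH:9]C1>>C[C@:3]12C[C@H:9]1[C@@H:5](C(F)(F)F)[C:2]2=O`. As drawn, from left to right, this step is a [2+2] cycloaddition of a ketene with an alkene to a cyclobutanone. Which bonds are new on the product side? C5-C9 and C2-C3. And which are gone? None outright: C5-C2 drops to a single bond, and C3-C9 drops to a single bond. Now look at the molecules that meet. On the left you have the ketene `O=[C:2]=[CH:5]C(F)(F)F`. Its C2 carries the oxygen by a double bond, and its C5 carries one hydrogen and the trifluoromethyl group. Its partner, `C[C:3]1=[CH:9]C1`, is the alkene, a three-membered ring with a double bond in it and one methylene carbon. What sits on the alkene carbons? C3 bears a methyl group, C9 one hydrogen. On the right you have a single molecule, `C[C@:3]12C[C@H:9]1[C@@H:5](C(F)(F)F)[C:2]2=O`, a four-membered ring that shares one edge with a three-membered ring. Which edge do you find shared? It is C3-C9, and the ketone carbon C2 stands between C3 and C5. The drawing fixes the configuration at three carbons: C3, C9 and C5. Electronic energies in the gas phase are used throughout; one set of geometries, optimised at B3LYP-D3(BJ)/def2-SVP, serves both levels; a reaction energy is the difference between the separate, relaxed molecules of the two sides. The reaction energy of this step is -50.4 kcal/mol at M06-2X/def2-TZVP, -53.5 kcal/mol at ωB97M-V/def2-TZVP: a shift of -3.1 kcal/mol. Within the class, over 85 counted steps, the same change of level shifts the reaction energy by -2.9 kcal/mol in the median, by -3.6 kcal/mol to -2.5 kcal/mol in eight of ten; among those counted, this step lies inside that span. With a further step of this class in hand, take 2.9 kcal/mol off the value at M06-2X/def2-TZVP, and the result estimates its reaction energy at ωB97M-V/def2-TZVP, allowing 0.7 kcal/mol (how far the span above reaches from its median); it is the shift's spread that the margin measures: how near either level comes to the true value is another matter. Applied to this step, the rule turns -50.4 kcal/mol into -53.3 kcal/mol (less 2.9 kcal/mol); at ωB97M-V/def2-TZVP the calculation gives -53.5 kcal/mol; the difference, 0.2 kcal/mol, is inside the margin.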